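The structures are drawn as `C(#N)C1=C(C(=O)O)N2C([C@H](CN2C1)NC(/C(c1nc(N)sc1)=N/OC[CH:8]=[CH2:5])=O)=O.[C:2](#[N+:7][O-:9])C1CCCCC1>>s1cc(/C(C(N[C@H]2CN3N(C(=C(C#N)C3)C(O)=O)C2=O)=O)=N\OC[C@H:8]2[O:9][N:7]=[C:2](C3CCCCC3)[CH2:5]2)nc1N`. As drawn, the step is a cycloaddition of a nitrile oxide to a terminal alkene. The substrate carries its terminal alkene in the allyl group on the oxime oxygen, with C5 as the methylene end and C8 as the internal carbon joined to the oxymethylene group. The rest of the substrate holds a bicyclic core with a cyano group and a carboxylic acid, an amide link and an aminothiazole. In the cyclohexyl nitrile oxide, the ring stands on C2, C2 is triply bonded to N7, and N7 bears O9. In the reactants C5 and C2 are unbonded, as are C8 and O9. In the product C5-C2 and C8-O9 are new bonds, C5-C8 turns into a single bond, and C2-N7 is drawn as a double bond.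

The forecaster was shown the structures, the bonds that change, the method and what was asked, but no number. The forecaster reasoned that the alkene was neither strongly activated nor strongly deactivated. The forecaster judged that the oxymethylene group would withdraw only slightly. The cyclohexyl group was thought to hinder the approach to C2 only modestly. The forecaster assumed that the bicyclic core, the aminothiazole and the cyano group would be too remote to alter the electronics directly. The forecaster thought that the carboxylic acid and the amino group could hold the polar nitrile oxide, and that some of this binding must be given up for reaction. The forecaster expected that loss to add to the barrier. The forecaster pictured C5-C2 as the shorter of the two forming bonds at the transition state, because the carbon end of the dipole and the terminal alkene carbon should overlap best.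

Behind the geometries and energies stands a neural network potential, OrbMol v2. The potential approximates ωB97M-V with def2-TZVPD. A small network trained on related steps at the potential's target DFT level corrected both geometries and energies. For the energies that come next, barriers are counted from the complex of the two partners, in gas-phase electronic energy. How large is the barrier? The climb to the transition state comes out as a 25.5 kcal/mol barrier. The blind guess of 15.0 kcal/mol for the barrier proved 10.5 kcal/mol too low. The step as a whole carries an energy change of -38.2 kcal/mol, from one end of the path to the other. The barrier starts from one conformer and arrangement of the partners, and a lower one may exist.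

How far have the bonds changed at the saddle point? GFN2-xTB supplied both the charges and the Wiberg bond orders. The two new bonds appear with C5-C2 with a bond order of 0.27 at the saddle and C8-O9 with a bond order of 0.19. The bonds of the reacting groups show C5-C8 with a bond order of 1.69, C2-N7 with a bond order of 2.11 and N7-O9 with a bond order of 1.36.

How long are the two new bonds? The computation shows C5-C2 of length 1.51 Å at the product end and C8-O9 at 1.44 Å at the path's end. Against these values stands C5-C2 at 2.16 Å at the saddle. The forecast of 2.24 Å for C5-C2 proved 0.08 Å too long. The other new bond has C8-O9 of length 2.31 Å at the transition state. The guess of 2.42 Å for C8-O9 lay 0.11 Å too long. A hydrogen bond that is not drawn joins a hydrogen on nitrogen of the substrate to O9 at the start.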